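We begin at the reactant end of the path, with the ring of `O=[S@:8]1[CH2:7][C:2](c2cccc(C(F)(F)F)c2)=[CH:1][CH2:9][O:3]1` on the board. Walk round it with me. S8 carries an oxygen outside the ring and is bonded to C7 and to O3. O3 is bonded to C9, C9 to C1, and C1 is double-bonded to C2. C2 carries the benzene ring with its trifluoromethyl group and is bonded to C7, so the ring closes with six atoms: S8, O3, C9, C1, C2 and C7.

On the board, the whole step looks like this: `O=[S@:8]1[CH2:7][C:2](c2cccc(C(F)(F)F)c2)=[CH:1][CH2:9][O:3]1>>O=[S:8]=[O:3].FC(F)(F)c1cccc([C:2](=[CH2:7])[CH:1]=[CH2:9])c1`. The step drawn here, read from left to right, is a retro-hetero-Diels-Alder loss of sulfur dioxide from a sultine to a diene.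

Now count what has to change, and do it with me from the drawing. Two bonds break, C7-S8 and C9-O3. C2-C1 drops to a single bond, while C7-C2 and C1-C9 each rise to a double bond. O3-S8 rises to a double bond as well. The sulfur leaves with its two oxygens as `O=S=O`. The four carbons of the old ring stay joined, with the benzene ring still on C2, as `[CH2:9]=[CH:1][C:2](=[CH2:7])c1cccc(C(F)(F)F)c1`. You can see that C7 and C9, the two carbons that lose their bonds to sulfur and oxygen, become the two methylene ends of the diene.

Let us walk the path now. As you read on, what follows is electronic energy at B3LYP-D3(BJ)/def2-SVP in the gas phase wherever nothing else is named, with each barrier counted from the minimum at the reactant end of the path. Also, by bond order is meant the Wiberg bond order in the IAO basis. For each of the two breaking bonds you want a length and a bond order. How long are C7-S8 and C9-O3 partway up? 26% into the stretch of the path in which the bonds change, the electronic energy at B3LYP-D3(BJ)/def2-SVP in the gas phase stands at 9.8 kcal/mol above the minimum at the reactant end of the path; C7-S8 is 2.05 Å long (bond order 0.68), C9-O3 is 1.64 Å long (0.77).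

How high does the energy go? The calculation gives a barrier in electronic energy above the minimum at the reactant end of the path at B3LYP-D3(BJ)/def2-SVP in the gas phase that comes to 18.9 kcal/mol. Right beside it stands a barrier in electronic energy above the minimum at the reactant end of the path at ωB97M-V/def2-TZVP//B3LYP-D3(BJ)/def2-SVP in the gas phase that comes to 23.1 kcal/mol.

And where does the transition state lie? The transition state lies at 52% of the stretch of the path in which the bonds change. Judged by how far the bond changes have come, the transition state is central. The path has a single stage. The reacting atoms form a ring of six atoms at the transition state, in the endo shape.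

Now look at C7-S8 and C9-O3 once more: 98% into the stretch of the path in which the bonds change, the electronic energy at B3LYP-D3(BJ)/def2-SVP in the gas phase stands at 11.4 kcal/mol above the minimum at the reactant end of the path; C7-S8 is 2.62 Å long (bond order 0.13), C9-O3 is 2.57 Å long (0.06). The step as a whole comes out with a 9.6 kcal/mol reaction energy in electronic energy between the minima at the two ends of the path at B3LYP-D3(BJ)/def2-SVP in the gas phase.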